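`[cH:4]1[cH:1][n:11][n:9][cH:2][n:7]1.[CH2:8]=[CH2:10]>>[CH:4]1=[N:7][C@@H:2]2[N:9]=[N:11][C@H:1]1[CH2:8][CH2:10]2`

`[cH:4]1[cH:1][n:11][n:9][cH:2][n:7]1.C[Se][CH:10]=[CH2:8]>>C[Se][C@H:10]1[C@@H:2]2[N:9]=[N:11][C@@H:1]([CH:4]=[N:7]2)[CH2:8]1`

One class holds both reactions shown: taken from left to right as drawn, either one is a Diels-Alder reaction of an azine with an alkene or allene.

The two reactions differ at one position: the methylseleno member carries a methylseleno group on C10 where the hydrogen member carries a hydrogen. On the left-hand side of each reaction stand two molecules. One is the same in both members, a six-membered ring of three carbon and three nitrogen atoms, running C4, C1, N11, N9, C2, N7 and back to C4. The other is an alkene with its double bond between C8 and C10: ethene in the hydrogen member, and in the methylseleno member the alkene that bears the methylseleno group. On the right-hand side stands a single bicyclic molecule with C1 and C2 as its bridgeheads. In both members the right-hand side has two bonds that the left-hand side lacks: C1-C8 forms and C2-C10 forms. No connection between atoms is gone. C8-C10 drops to a single bond, as do C1-N11, N9-C2, C4-C1 and C2-N7, while N11-N9 and C4-N7 each rise to a double bond. The methylseleno group is bonded through selenium directly to C10, an atom whose bonds change, on both sides: on the left at the alkene double bond, on the right at the carbon joined to C2 and C8.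

A difference of 1.0 kcal/mol or less is too close to call; above that, the lower reaction energy is the more negative or less positive one; structures are not part of the comparison: reactants and products are those of B3LYP-D3(BJ)/def2-SVP, and so are the harmonic frequencies; a reaction energy is, for both members, the difference between the separate, relaxed molecules of the two sides, left-hand side subtracted from right-hand side; the level B3LYP-D3(BJ)/def2-SVP and the gas phase are common to the four reaction energies; each free energy is that of ideal gases at 1 atm and 298.15 K; both reactions join two molecules into one; the entropy lost with the free motion of two molecules enters only the free energy, with a plus sign. Taken in electronic energy, the reaction energy is -18.0 kcal/mol in the hydrogen member's case and -14.0 kcal/mol in the methylseleno member's: the hydrogen member is lower in reaction energy by 4.0 kcal/mol. The hydrogen member's reaction energy in free energy amounts to -1.0 kcal/mol, the methylseleno member's to 3.4 kcal/mol: the hydrogen member is lower in reaction energy by 4.4 kcal/mol. The difference, the methylseleno member's reaction energy less the hydrogen member's, is itself a reaction energy: that of a formal exchange, the methylseleno member's reaction run forwards and the hydrogen member's run backwards. The step from electronic energy to free energy changes the reaction energy of the hydrogen member by +17.0 kcal/mol and that of the methylseleno member by +17.4 kcal/mol; the difference between the two changes by 0.4 kcal/mol, from +4.0 kcal/mol to +4.4 kcal/mol. The count for this class covers 319 pairs built from 277 reactions: a reaction energy shifts by 18.9 kcal/mol in the median, a difference by 0.6 kcal/mol (sizes only); eight in ten differences change by 1.1 kcal/mol at most; of 233 pairs with a lower member in electronic energy, that member is still the lower in free energy in 213, the other one in none, and the call is too close in 20; this pair was itself counted for the class. On a further pair from this class, take the difference as it stands in electronic energy and use that value in free energy: eight pairs out of ten stay within 1.1 kcal/mol; the lower member stays the lower in 213 of 233 pairs that can be ranked; for a single reaction energy the median shift is 18.9 kcal/mol: at least twice a difference's 0.6 kcal/mol; the counts compare one setting with the other and give no verdict on the harmonic treatment. In this pair the difference changes by 0.4 kcal/mol, within the rule's 1.1 kcal/mol; the hydrogen member stays the lower member, in electronic energy and in free energy.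

How often such an estimate holds was counted on some computed cases of the class; for further cases it may hold less often.

With the geometries unchanged, a better level, ωB97M-V/def2-TZVP, gives electronic reaction energies of -21.1 kcal/mol for the hydrogen member and -17.7 kcal/mol for the methylseleno member. In free energy that makes -0.3 kcal/mol for the methylseleno member, too near zero to call uphill or downhill.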